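I start with what the forecaster had in front of it: the two structures, the bonds that change, the level, the medium and the question. No number of the calculation reached it. I see the same drawing, so I write the step down: `Clc1ccc([N:7]=[N+:5]=[N-:2])cc1.O=C[CH:8]=[CH2:1]>>O=C[C@@H:8]1[N:7](c2ccc(Cl)cc2)[N:5]=[N:2][CH2:1]1`.

As drawn, from left to right, this step is a 1,3-dipolar cycloaddition of an azide to an alkene.

Partner A is `[N-:2]=[N+:5]=[N:7]c1ccc(Cl)cc1`, which bears N2, N5 and N7, and partner B is `[CH2:1]=[CH:8]C=O`, which bears C1 and C8. I read off the structures. N7 carries the aryl ring and N5 stands between N7 and N2. C8 carries the aldehyde group and C1 is the methylene end. N7-C8 forms. N2-C1 forms. Two bonds form, and a ring of five atoms closes.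

Now the reasoning, in short. The forecaster reasoned that the aldehyde would make the alkene electron-poor. It reasoned that the azide would act through its filled orbital, but mistakenly put the biggest lobe on N2, when in an azide it lies on the substituted nitrogen, here N7. On that mistaken premise, N2 should seek C1, the electron-poor end of the alkene. So N2-C1 should be the shorter forming bond and N7-C8 the longer one. The forecaster guessed a length for each. The forecaster judged that the chlorine would nudge the barrier up a little and that the aldehyde would bring it down. The forecaster guessed one value for the barrier. It reasoned that both bonds would still be long at the transition state. It concluded that the transition state would be early.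

I leave the forecast here and open the calculation. I begin with the saddle point, which has a single imaginary frequency of 383i cm-1. Along the path the bonds change in one stage.

Now I go to the bonds, one at a time. I take the bond at N7. The optimised structure has N7-C8 measuring 2.19 Å at the transition state. The forecast of 2.42 Å for N7-C8 proved 0.23 Å too long. I move on to the bond at N2. Here the saddle point has N2-C1 measuring 1.99 Å. The forecast of 2.20 Å for N2-C1 proved 0.21 Å too long. The finished ring gives the scale, with N7-C8 measuring 1.46 Å at the product end of the path and N2-C1 measuring 1.48 Å.

Lengths are done, so I turn to electrons. The bond orders are of Wiberg's kind, in the IAO basis and the charges are IAO charges, at B3LYP-D3(BJ)/def2-SVP. The new bonds show N7-C8 with a bond order of 0.30 at the transition state and N2-C1 with a bond order of 0.46. I check the old bonds too, and here stand N7-N5 with a bond order of 1.41, C8-C1 with a bond order of 1.45 and N2-N5 with a bond order of 2.04. How far has each new bond come? N7-C8 has covered 31% of the way to its product bond order, and N2-C1 has covered 46% of the way to its product bond order. On average the two forming bonds stand at 38% of their change in bond order. As to the position of the saddle point on the path, the blind forecast that the transition state would be early holds: this is an early transition state.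

That leaves the energies. What follows is enthalpy at ωB97M-V/def2-TZVP on geometries from B3LYP-D3(BJ)/def2-SVP in the gas phase, with each barrier counted from the separated molecules, wherever nothing else is named. I want the cost of bending the partners and what they pay back. The 23.0 kcal/mol of electronic energy to distort partner A, the 7.4 kcal/mol of electronic energy to distort partner B and the electronic interaction energy of -19.0 kcal/mol between them add up to the barrier of 11.4 kcal/mol in electronic energy above the separated molecules at B3LYP-D3(BJ)/def2-SVP in the gas phase. From the two molecules to the ring, the calculation gives a -24.5 kcal/mol reaction energy between the separate, relaxed molecules of the two sides, in enthalpy at ωB97M-V/def2-TZVP//B3LYP-D3(BJ)/def2-SVP in the gas phase. One quantity remains, the climb itself, and I find an 18.7 kcal/mol barrier above the separated molecules, in enthalpy at ωB97M-V/def2-TZVP//B3LYP-D3(BJ)/def2-SVP in the gas phase. The blind forecast of 18.0 kcal/mol for the barrier in enthalpy above the separated molecules at ωB97M-V/def2-TZVP//B3LYP-D3(BJ)/def2-SVP in the gas phase proved 0.7 kcal/mol too low, which counts as a hit.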